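In `COC[C:1](=[O:4])/[CH:2]=[CH:5]\[O:6][Si:8](C)(C)C>>COC/[C:1]([O:4][Si:8](C)(C)C)=[CH:2]/[CH:5]=[O:6]`, the bond to be made is O4-Si8 and the bond to be broken is O6-Si8. The step drawn here, read from left to right, is a 1,5-shift of a silyl group between the two oxygens of a silyl enol ether of a 1,3-dicarbonyl compound. The silicon atom Si8 carries three methyl groups, and all three stay on it from one side of the reaction to the other. In the reactant `COC[C:1](=[O:4])/[CH:2]=[CH:5]\[O:6][Si:8](C)(C)C`, Si8 stands on O6, and O6 is joined to C5. C5 bears one hydrogen and is doubly bonded to C2, which also bears one hydrogen. C2 is singly bonded to C1, the carbonyl carbon, and the carbonyl oxygen O4 bears no silyl group. The remaining substituent on C1 is a methoxymethyl group, a methylene carbon joined to a methoxy oxygen, and none of its bonds changes in this step. As drawn, C1 and O6 stand on the same side of the C2-C5 double bond. The atoms O4, C1, C2, C5 and O6 form an unbranched chain, with O4 and O6 at its two ends. Along this chain, O4-C1 drops to a single bond and C1-C2 rises to a double bond. In the same step, C2-C5 drops to a single bond and C5-O6 rises to a double bond. The product `COC/[C:1](=[CH:2]/[CH:5]=[O:6])[O:4][Si:8](C)(C)C` is new in three places: Si8 stands on O4, C5 and O6 make up an aldehyde group, and C1 bears O4 and the methoxymethyl group on its double bond to C2, with O4 and C5 on the same side of that bond.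

On geometries from B3LYP-D3(BJ)/def2-SVP throughout: electronic energies in the gas phase, with barriers from the reactant at its lowest located minimum. -0.7 kcal/mol: by so much this step's barrier moves from B3LYP/def2-SVP, 12.0 kcal/mol, to B3LYP-D3(BJ)/def2-SVP, 11.3 kcal/mol. Its class, 96 steps computed alike, has a median of -0.3 kcal/mol for that change, with eight of ten from -0.8 kcal/mol to +0.4 kcal/mol: this step lies inside that span. Between B3LYP/def2-SVP and B3LYP-D3(BJ)/def2-SVP the class's median move is small, -0.3 kcal/mol: on a next step of this class computed alike it is the allowance that counts: 0.7 kcal/mol around the barrier at B3LYP/def2-SVP with the median added, as in eight of ten or more of these steps. On this step itself 12.0 kcal/mol with the median added gives 11.7 kcal/mol, 0.4 kcal/mol from the 11.3 kcal/mol at B3LYP-D3(BJ)/def2-SVP: within that allowance; without the median added the miss is 0.7 kcal/mol; this step is one of the 96 steps counted.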